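The first thought on seeing the structures goes to the ends that have to meet: `Cl[C:5]([CH:6]=[CH2:7])=[CH2:9].COC(=O)[C:4](SC)=[CH2:2]>>COC(=O)[C@@:4]1(SC)[CH2:7][CH:6]=[C:5](Cl)[CH2:9][CH2:2]1`.

As drawn, from left to right, this step is a Diels-Alder reaction.

Partner A is `[CH2:7]=[CH:6][C:5](=[CH2:9])Cl`, which bears C5, C6, C7 and C9, and partner B is `[CH2:2]=[C:4](SC)C(=O)OC`, which bears C2 and C4.

What must change? Two bonds form, C7-C4 and C9-C2, and they close a six-membered ring. C6-C5 rises to a double bond. C7-C6, C5-C9 and C4-C2 each drop to a single bond. C5 keeps its chlorine, and C4 keeps both its ester group and its methylthio group.

Which new bond should come on faster? The forecaster reasoned that the two groups on C4 would resist the approach of C7. It reasoned, mistakenly, that C4 would also carry the larger share of the frontier orbital of partner B; in fact C2 carries more than C4 in both the HOMO and the LUMO. The forecaster thought that the ester and the sulfur would stabilise the charge building at C4. It inferred that a lopsided geometry could be tolerated. C9-C2 should therefore be fairly short at the transition state, with C7-C4 much longer.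

How high should the barrier be? The forecaster judged that the sulfur would partly offset the activation given by the ester. It assumed that partner A would be neither strongly donating nor hindered. The forecaster inferred its figure for the barrier from these two judgements.

Where on the path should the transition state lie? The forecaster reasoned that long forming bonds and a partner A not yet flattened into the ring would mean an early transition state.

Now the energies of the step, which need a convention: barriers are counted from the separated molecules; unless something else is named they are given in electronic energy, in the gas phase, at ωB97M-V/def2-TZVP//B3LYP-D3(BJ)/def2-SVP. Between the two ends of the step the calculation places a reaction energy in electronic energy between the separate, relaxed molecules of the two sides at ωB97M-V/def2-TZVP//B3LYP-D3(BJ)/def2-SVP in the gas phase that comes to -48.0 kcal/mol.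

And the climb on the way there? The barrier in electronic energy above the separated molecules in the gas phase, always with the saddle point and the minima on both sides as optimised at B3LYP-D3(BJ)/def2-SVP, comes to 9.4 kcal/mol at B3LYP-D3(BJ)/def2-SVP, 21.3 kcal/mol at B3LYP/6-31G(d), 10.3 kcal/mol at B3LYP-D3(BJ)/6-31G(d), 17.3 kcal/mol at ωB97X-D/6-311+G(d,p) and 19.8 kcal/mol at ωB97M-V/def2-TZVP. The blind forecast of 19.5 kcal/mol for the barrier in electronic energy above the separated molecules at ωB97M-V/def2-TZVP//B3LYP-D3(BJ)/def2-SVP in the gas phase came out 0.3 kcal/mol too low, which counts as a hit.

Which pairing of frontier orbitals has the narrower gap? The gap from the HOMO of partner B to the LUMO of partner A at B3LYP-D3(BJ)/def2-SVP, 4.8 eV, is smaller than the gap from the HOMO of partner A to the LUMO of partner B at B3LYP-D3(BJ)/def2-SVP, 5.5 eV.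

What do the two forming bonds look like at the saddle point? The optimised structure has a C9-C2 distance of 1.92 Å at the transition state. The forecast of 2.12 Å for C9-C2 came out 0.20 Å too long.

At the other new bond, the same structure has a C7-C4 distance of 2.97 Å. The forecast of 2.55 Å for C7-C4 came out 0.42 Å too short.

What do these distances become in the ring? Next come a C9-C2 distance of 1.53 Å at the product end of the path and a C7-C4 distance of 1.54 Å.

How does the path run? The path runs in one stage. Along the path C9-C2 changes before C7-C4.

How far have the changing bonds come at the saddle point? One definition is needed here: by bond order is meant the Wiberg bond order in the IAO basis, by charge the IAO charge, at B3LYP-D3(BJ)/def2-SVP. The new bonds show a bond order of 0.54 for C9-C2 at the transition state and a bond order of 0.13 for C7-C4. The old framework shows a bond order of 1.27 for C6-C5 and a bond order of 1.68 for C7-C6. Its remaining two bonds show a bond order of 1.38 for C5-C9 and a bond order of 1.37 for C4-C2.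

What does that come to as progress? C9-C2 stands at 54% of its change in bond order, and C7-C4 stands at 13% of its change in bond order. The two forming bonds have made 33% of their change in bond order on average. The blind forecast that the transition state would be early holds: the transition state is early.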